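`[H]/[N:6]=[CH:1]/[CH:7](N)[C:3](N)(O)[OH:5]`

The bonds to be made and broken, N6-H5, O5-H5 and C3-C7, stand in this reaction: `[H]/[N:6]=[CH:1]/[CH:7](N)[C:3](N)(O)[OH:5]>>N[C:3](O)=[O:5].N/[CH:7]=[CH:1]/[NH2:6]`. The steps of one class all share one pattern of changing bonds between the same elements; in this step a hydrogen-nitrogen bond forms, a carbon-carbon bond breaks, a hydrogen-oxygen bond breaks, a carbon-carbon single bond becomes a double bond, a carbon-oxygen single bond becomes a double bond and a carbon-nitrogen double bond becomes a single bond; the members are steps that start from one molecule, taken from a public data set and computed anew. Of a structure only the changing bonds, and which of them have an atom in common, decide on membership; 10 non-hydrogen atoms is the largest member's size.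

The one molecule going in is an open chain of three carbons. At one end C1 carries a hydrogen and a double bond to N6, an imine nitrogen with a hydrogen of its own. The middle carbon, C7, carries an amino group and a hydrogen, and single bonds join it to C1 and C3. At the other end C3 has four single bonds: to C7, to an amino group, to a hydroxyl group and to O5, the oxygen of a second hydroxyl group, whose hydrogen is H5. H5 passes from O5 to N6, and C3-C7 breaks, which cuts the chain in two. At the saddle point N6, C1, C7, C3, O5 and H5 form a ring of six atoms. The piece holding C3 comes away as carbamic acid, in which C3-O5 has risen to a double bond. In the two-carbon piece, C1-C7 rises to a double bond and N6-C1 drops to a single bond, and N6, now bearing two hydrogens, is an amino group on C1.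

Barriers from the minimum at the reactant end of the path, in electronic energy, in the gas phase, on geometries optimised at B3LYP-D3(BJ)/def2-SVP. The barrier of this step: 21.7 kcal/mol at B3LYP-D3(BJ)/def2-SVP; 27.1 kcal/mol at ωB97M-V/def2-TZVP; the move, +5.4 kcal/mol. Over 31 steps of the class, computed alike, that change has a median of +5.1 kcal/mol; its middle eight tenths run from +3.4 kcal/mol to +7.3 kcal/mol: this step lies inside that span. An estimate for a next step of the class computed alike: its barrier at B3LYP-D3(BJ)/def2-SVP and the class's median on top, 2.2 kcal/mol either way, for the barrier at ωB97M-V/def2-TZVP; eight of ten or more of the counted steps bear that out. Left as it stands, this step's 21.7 kcal/mol at B3LYP-D3(BJ)/def2-SVP lies 5.4 kcal/mol from its barrier at ωB97M-V/def2-TZVP; adding the median gives 26.8 kcal/mol and leaves 0.3 kcal/mol: within the allowance. The 31 steps counted include this step.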